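The first thought on seeing these structures goes to the acetyl group on the positively charged pyridine nitrogen and to the hydroxyl group of the substrate: `[C@H]1(O)C[C@@H](C)C[C@H]2[C@@H](CC[C@@]([C@]12O)(C)[OH:4])C(C)C.c1(cc[n+:6]([C:8](C)=O)cc1)N(C)C.C(C)(C([O-:7])=O)C>>C[C:8]([O:4][C@]1([C@]2([C@@H](C[C@@H](C[C@@H]2O)C)[C@H](C(C)C)CC1)O)C)=O.[OH:7]C(C(C)C)=O.c1[n:6]ccc(c1)N(C)C`. What happens here is an acyl transfer from an acyl pyridinium ion to an alcohol, with a carboxylate taking the proton. The substrate consists of two six-membered rings that share a bond, and it carries three hydroxyl groups. O4 belongs to the one on the ring carbon that also bears a methyl group. O4-C8 and H4-O7 form, while C8-N6 and O4-H4 break. The acetyl dimethylaminopyridinium carries the positive formal charge, and the isobutyrate carries the negative one on O7.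

The forecaster had the drawings, the changing bonds, the method and what was asked, but no number. The forecaster reasoned that the isobutyrate would act as a general base while O4 attacks C8. The forecaster expected a tightly bound ion pair in the gas phase, and it reasoned that the stabilisation of that pair should count toward the barrier. The forecaster argued that the fully substituted carbon bearing O4 should raise the barrier above that of a simple secondary alcohol. It reasoned that the activated acyl group and the leaving pyridine should work the other way. For the transition state, the forecaster reasoned that developing alkoxide character on O4 should make the new bond to C8 fairly advanced. The forecaster judged C8-N6 to be a weak bond in the cation, and it expected the pyridine to depart readily, with that bond stretched at the transition state.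

Now the calculation. OrbMol v2 (a neural network potential) produced both energies and geometries. The potential was built to copy ωB97M-V/def2-TZVPD. Electronic energies were corrected by a small network trained on similar steps at the potential's target DFT level. Throughout, barriers count from the path's first minimum, as gas-phase electronic energy; in that minimum the molecules lie together as a single complex. The step has a reaction energy that comes to -10.4 kcal/mol from one end of the path to the other, where the products lie together as one complex. For the climb itself, the computed value is an 11.7 kcal/mol barrier. The blind forecast of 16.0 kcal/mol for the barrier was 4.3 kcal/mol too high. Just one starting arrangement and conformer of the partners was followed.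

The geometry comes next, one picture at a time. Take the proton H4. The calculation places O4-H4 at 1.00 Å at the reactant end of the path and O4-H4 at 1.32 Å in the transition state. On the side of O7, the saddle point has H4-O7 of length 1.12 Å at the saddle point, and the product has H4-O7 of length 0.98 Å at the end of the path. The Wiberg bond orders are those of GFN2-xTB. In these terms, the two bonds to hydrogen show an O4-H4 bond order of 0.29 at the saddle and an H4-O7 bond order of 0.54.

Turning to the new carbon-oxygen bond, the bond order is an O4-C8 bond order of 0.44. The product shows an O4-C8 separation of 1.34 Å at the path's product end. The optimised saddle point shows O4-C8 at 1.85 Å. The guess of 1.70 Å for O4-C8 was 0.15 Å too short.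

There remains the bond to the pyridine nitrogen. For this bond the saddle point carries a C8-N6 bond order of 0.81. In length, the reactant has C8-N6 measuring 1.46 Å at the reactant end, and the saddle point has C8-N6 measuring 1.53 Å at the transition state. The forecast of 1.85 Å for C8-N6 ended up 0.32 Å too long. Zero-point energy is missing from the electronic energies, and a hydrogen moves in this step. Not drawn is a hydrogen bond at all three points, from a hydroxyl hydrogen that stays on its atom to a carbonyl oxygen. At the end of this path the pyridine has left the carbon; a shallow tetrahedral adduct on the way is not ruled out at the reference level.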